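Take the step as drawn, `CC[C:6](C)=[N+:9]=[N-:4].C/[CH:2]=[CH:8]\CC#N>>CC[C@@:6]1(C)[N:9]=[N:4][C@@H:8](CC#N)[C@H:2]1C`, and look at the reacting atoms. C6 carries a methyl group and an ethyl group and is bonded to N9, and N4 is the terminal nitrogen. On the alkene, C2 carries a methyl group, and C8 carries a methylene group that leads on to the cyano group. The step drawn here, read from left to right, is a 1,3-dipolar cycloaddition of a diazo compound to an alkene. C6-C2 forms and N4-C8 forms, C2-C8 drops to a single bond, and C6-N9 drops to a single bond.

At the saddle point the reacting atoms form a ring of five atoms. That saddle point and the minima on both sides were optimised at B3LYP-D3(BJ)/def2-SVP, and every other level you meet here is a single point on those geometries. What does the barrier come to at the geometry's own level? And how far does the number differ from level to level?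

What follows is electronic energy at B3LYP-D3(BJ)/def2-SVP in the gas phase, with each barrier counted from the separated molecules, wherever nothing else is named. The calculation gives a barrier of 7.2 kcal/mol at B3LYP-D3(BJ)/def2-SVP in the gas phase, in electronic energy, above the separated molecules. For the step as a whole you have a reaction energy of -35.2 kcal/mol at B3LYP-D3(BJ)/def2-SVP in the gas phase, in electronic energy, between the separate, relaxed molecules of the two sides.

Now keep the functional of the geometry's level and change the basis set. What do you get with the first alternative? On those geometries you find a barrier of 6.2 kcal/mol at B3LYP-D3(BJ)/6-31G(d)//B3LYP-D3(BJ)/def2-SVP in the gas phase, in electronic energy, above the separated molecules. The step as a whole comes to a reaction energy of -38.0 kcal/mol at B3LYP-D3(BJ)/6-31G(d)//B3LYP-D3(BJ)/def2-SVP in the gas phase, in electronic energy, between the separate, relaxed molecules of the two sides. Going from B3LYP-D3(BJ)/def2-SVP to B3LYP-D3(BJ)/6-31G(d)//B3LYP-D3(BJ)/def2-SVP, in electronic energy in the gas phase, moves the barrier, counted from the separated molecules, by 1.0 kcal/mol: the two values count as about the same.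

And the second alternative? Here you find a barrier of 10.6 kcal/mol at B3LYP-D3(BJ)/def2-TZVP//B3LYP-D3(BJ)/def2-SVP in the gas phase, in electronic energy, above the separated molecules. Beside it stands a reaction energy of -30.5 kcal/mol at B3LYP-D3(BJ)/def2-TZVP//B3LYP-D3(BJ)/def2-SVP in the gas phase, in electronic energy, between the separate, relaxed molecules of the two sides. Going from B3LYP-D3(BJ)/def2-SVP to B3LYP-D3(BJ)/def2-TZVP//B3LYP-D3(BJ)/def2-SVP, in electronic energy in the gas phase, raises the barrier, counted from the separated molecules, by 3.4 kcal/mol.

Next, change the functional, starting with the basis set of the geometry's level. On the same geometries you read a barrier of 7.1 kcal/mol at PBE0-D3(BJ)/def2-SVP//B3LYP-D3(BJ)/def2-SVP in the gas phase, in electronic energy, above the separated molecules. For the whole step there is a reaction energy of -43.0 kcal/mol at PBE0-D3(BJ)/def2-SVP//B3LYP-D3(BJ)/def2-SVP in the gas phase, in electronic energy, between the separate, relaxed molecules of the two sides. Going from B3LYP-D3(BJ)/def2-SVP to PBE0-D3(BJ)/def2-SVP//B3LYP-D3(BJ)/def2-SVP, in electronic energy in the gas phase, moves the barrier, counted from the separated molecules, by 0.1 kcal/mol: the two values count as about the same.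

What about that functional with the other basis set? Now you have a barrier of 9.6 kcal/mol at PBE0-D3(BJ)/def2-TZVP//B3LYP-D3(BJ)/def2-SVP in the gas phase, in electronic energy, above the separated molecules. The step as a whole stands at a reaction energy of -40.3 kcal/mol at PBE0-D3(BJ)/def2-TZVP//B3LYP-D3(BJ)/def2-SVP in the gas phase, in electronic energy, between the separate, relaxed molecules of the two sides. Going from B3LYP-D3(BJ)/def2-SVP to PBE0-D3(BJ)/def2-TZVP//B3LYP-D3(BJ)/def2-SVP, in electronic energy in the gas phase, raises the barrier, counted from the separated molecules, by 2.4 kcal/mol.

A third functional remains, with that same basis set. On those geometries it delivers a barrier of 12.5 kcal/mol at M06-2X/def2-TZVP//B3LYP-D3(BJ)/def2-SVP in the gas phase, in electronic energy, above the separated molecules. Next to that you see a reaction energy of -38.8 kcal/mol at M06-2X/def2-TZVP//B3LYP-D3(BJ)/def2-SVP in the gas phase, in electronic energy, between the separate, relaxed molecules of the two sides. Going from B3LYP-D3(BJ)/def2-SVP to M06-2X/def2-TZVP//B3LYP-D3(BJ)/def2-SVP, in electronic energy in the gas phase, raises the barrier, counted from the separated molecules, by 5.3 kcal/mol.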